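`C=C/[CH:3]=[CH:7]\[CH:1]=[CH:9]/[CH2:6]c1ccc(Br)cc1>>C=C[CH2:3]/[CH:7]=[CH:1]\[CH:9]=[CH:6]\c1ccc(Br)cc1`

`C=C/[CH:3]=[CH:7]\[CH:1]=[CH:9]/[CH2:6]C1CCC1>>C=C[CH2:3]/[CH:7]=[CH:1]\[CH:9]=[CH:6]\C1CCC1`

One class holds both reactions shown: taken from left to right as drawn, either one is a [1,5]-sigmatropic hydrogen shift.

The single change between the two reactions is the group on C6: a 4-bromophenyl group in the 4-bromophenyl member, a cyclobutyl group in the cyclobutyl member. The left-hand side of each reaction is an open-chain triene: a vinyl group carries the alkene carbons C3, C7, C1 and C9 in a row, and the chain ends at C6, a methylene carbon bearing the hydrogen H6 and the varied group. The right-hand side is an isomer of it, with C3 as the methylene carbon, bearing H6 and standing between the vinyl group and C7, and with C6 as an alkene carbon. In both reactions, H6-C3 forms and H6-C6 breaks. C6-C9 and C1-C7 each rise to a double bond, while C9-C1 and C7-C3 each drop to a single bond. On both sides the varied group stands directly on C6, an atom whose bonds change. In the 4-bromophenyl member, C6 is attached to a carbon of a benzene ring, and the bromine sits on the ring carbon opposite that one. In the cyclobutyl member, C6 is attached to a carbon of a four-membered ring.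

Structures are not part of the comparison: reactants and products are those of B3LYP-D3(BJ)/def2-SVP, and so are the harmonic frequencies; only the kind of energy changes; level and medium stay B3LYP-D3(BJ)/def2-SVP and the gas phase; a difference of 1.0 kcal/mol or less is too close to call; above that, the lower reaction energy is the more negative or less positive one; one definition serves both members: right-hand side less left-hand side, taken between the reactant and the product, each at its lowest located minimum; each free energy is that of ideal gases at 1 atm and 298.15 K. For the reaction energy in electronic energy the calculation returns 0.8 kcal/mol for the 4-bromophenyl member and 4.9 kcal/mol for the cyclobutyl member; the difference comes to 4.1 kcal/mol, and the lower value belongs to the 4-bromophenyl member. In free energy, 0.8 kcal/mol is computed as the reaction energy of the 4-bromophenyl member, 4.0 kcal/mol as that of the cyclobutyl member: the 4-bromophenyl member is lower in reaction energy by 3.2 kcal/mol. The difference, the cyclobutyl member's reaction energy less the 4-bromophenyl member's, is what a formal exchange would cost or give: the cyclobutyl member's reaction forwards together with the 4-bromophenyl member's backwards. Between electronic energy and free energy the shifts in reaction energy are 0.0 kcal/mol for the 4-bromophenyl member, -0.9 kcal/mol for the cyclobutyl member; the difference between the two changes by 0.9 kcal/mol, from +4.1 kcal/mol to +3.2 kcal/mol. The count for this class covers 206 pairs built from 137 reactions: a reaction energy shifts by 0.4 kcal/mol in the median, a difference by 0.4 kcal/mol (sizes only); eight in ten differences change by 0.8 kcal/mol at most; ranking is possible in electronic energy for 120 pairs: in free energy the ranking comes out the same in 101, opposite in none, too close to call in 19; this pair was itself counted for the class. If a pair is a new one of this class, no correction is applied: the difference in electronic energy is taken over in free energy, and eight times out of ten that misses by 0.8 kcal/mol or less; the lower member stays the lower in 101 of 120 pairs that can be ranked; here the difference is no steadier than a single reaction energy, whose median shift is 0.4 kcal/mol against 0.4 kcal/mol; what is measured is the change of the kind of energy, not the error of the harmonic treatment. This pair's own difference changes by 0.9 kcal/mol between the two settings, outside the rule's 0.8 kcal/mol; in electronic energy as in free energy, the lower reaction energy belongs to the 4-bromophenyl member.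

How often such an estimate holds was counted on some computed cases of the class; for further cases it may hold less often.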